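`[CH:4]#[N+:6][O-:1].CO/[CH:9]=[CH:2]/C=O`

C4-C9 and O1-C2 are the bonds to be made in `[CH:4]#[N+:6][O-:1].CO/[CH:9]=[CH:2]/C=O>>CO[C@@H:9]1[CH:4]=[N:6][O:1][C@H:2]1C=O`, and no bond is broken outright. The other changes are changes of order. C4-N6 is drawn as a triple bond in the nitrile oxide `[CH:4]#[N+:6][O-:1]`, and in the product it drops to a double bond. C9-C2 is the alkene bond of `CO/C=C/C=O`, and it drops to a single bond. N6-O1 is drawn single on both sides of the arrow, although N6 carries a formal positive charge and O1 a formal negative charge in the reactant, and neither formal charge remains in `CO[C@@H]1C=NO[C@H]1C=O`.

Which atom goes to which can be read from the labels. C4 is the terminal carbon of the nitrile oxide and carries one hydrogen; it joins C9, the alkene carbon that bears the methoxy group. O1, the other end of the same three-atom chain, joins C2, the alkene carbon that bears the formyl group. The formyl group takes no part in the list of changing bonds: its carbon and oxygen carry no labels, and it stays attached to C2 as a substituent. The chain of C4, N6 and O1 and the pair C9 and C2 close into a five-membered ring, an isoxazoline, in which C4 and N6 are joined by a double bond and O1 is bonded to N6. C9 and C2 are both stereocentres as drawn. The saddle point of this step has the reacting atoms in a ring of five atoms, and the carbonyl of the formyl group lies s-cis to the reacting C9-C2 double bond.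

Each number in a solvent rests on single points at the gas-phase geometries, in electronic energy at B3LYP-D3(BJ)/def2-SVP, and is set against the gas phase; the barrier is counted from the complex of the two partners; up to 0.5 kcal/mol counts as about the same. The calculation arrives at a barrier of 18.2 kcal/mol in the gas phase for this saddle point. With the conductor-like model, acetonitrile raises the barrier by 0.8 kcal/mol; toluene raises it by 0.4 kcal/mol: the second counts as about the same as in the gas phase. The methoxy group on C9 and the formyl group on C2 are the two substituents on the saturated carbons of the ring in `CO[C@@H:9]1[CH:4]=[N:6][O:1][C@H:2]1C=O`. With SMD, acetonitrile raises the barrier by 0.2 kcal/mol; toluene raises it by 0.2 kcal/mol: both count as about the same as in the gas phase. Between the conductor-like model and SMD the barrier differs most for acetonitrile: by 0.6 kcal/mol, SMD's being the lower. By charge is meant the IAO charge. The labelled atoms are C4, N6 and O1 of the nitrile oxide and C9 and C2 of the alkene unit, and at them C4-C9 and O1-C2 form, C4-N6 drops to a double bond and C9-C2 drops to a single bond, while N6-O1 stands as a single bond in the drawings on both sides. The labelled atoms bear 0.33 e less charge, whatever its sign, at the transition state than at the reactant end of the path. Of every 100 steps computed alike whose labelled atoms bear over 0.10 e less charge, signs aside, at the transition state, acetonitrile in the conductor-like model lowers the barrier in 31, leaves it about the same in 36 and raises it in 33: this step is one of the 33 with the higher barrier; in SMD acetonitrile leaves this step's barrier about the same.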